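What can be read off without any calculation? The drawing: `O=[N+]([O-])c1ccc([C@H:7]([O:3][CH:4]=[CH2:8])[CH:5]=[CH2:6])cc1>>O=[N+]([O-])c1ccc(/[CH:7]=[CH:5]/[CH2:6][CH2:8][CH:4]=[O:3])cc1`. C7 carries a hydrogen, the para-nitrophenyl ring, the ether oxygen O3 and the vinyl carbon C5, whose double bond runs out to the methylene end C6. On the far side of O3 stands C4, doubly bonded to the methylene end C8. The nitro group sits on the ring, opposite the point where C7 is attached.

Which bonds have to change? C8-C6 forms and O3-C7 breaks. C4-O3 rises to a double bond and C7-C5 rises to a double bond. C8-C4 drops to a single bond and C5-C6 drops to a single bond. As drawn, from left to right, this step is a Claisen-type [3,3]-sigmatropic rearrangement of an allyl vinyl or allyl aryl ether, sulfide or amine. At the saddle point the reacting atoms form a ring of six atoms, and the calculation has that ring as a boat.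

How high should the climb be, and how far down should it lead? The forecaster reasoned that the aryl group on the carbon losing its oxygen should bring the barrier below that of the parent ether. The forecaster reasoned that a boat should cost an eclipsing penalty over a chair, since no ring constraint would favour it. For the energy of the step, the forecaster expected the new double bond to come into conjugation with the ring. The forecaster also expected the exchange of an enol ether and a carbon-oxygen single bond for a carbonyl and a new carbon-carbon bond to be strongly downhill.

Before any number, what exactly is being counted? Unless something else is named, an energy here is an electronic energy at ωB97M-V/def2-TZVP on geometries from B3LYP-D3(BJ)/def2-SVP in the gas phase and a barrier is counted from the reactant at its lowest located minimum. The saddle point then stands at a barrier that comes to 35.6 kcal/mol in electronic energy above the reactant at its lowest located minimum at ωB97M-V/def2-TZVP//B3LYP-D3(BJ)/def2-SVP in the gas phase. The blind forecast of 30.0 kcal/mol for the barrier in electronic energy above the reactant at its lowest located minimum at ωB97M-V/def2-TZVP//B3LYP-D3(BJ)/def2-SVP in the gas phase came out 5.6 kcal/mol too low.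

Is that the one possible start? The path also has a minimum of its own at the reactant end. That start yields a barrier that comes to 34.7 kcal/mol in electronic energy above the minimum at the reactant end of the path at ωB97M-V/def2-TZVP//B3LYP-D3(BJ)/def2-SVP in the gas phase.

How much hangs on the level, with the geometries left alone? On the geometries optimised at B3LYP-D3(BJ)/def2-SVP, the saddle point's and those of the minima on both sides, the barrier in electronic energy above the reactant at its lowest located minimum in the gas phase comes to 27.7 kcal/mol at B3LYP-D3(BJ)/def2-SVP, 25.4 kcal/mol at B3LYP-D3(BJ)/def2-TZVP, 32.0 kcal/mol at PBE0-D3(BJ)/def2-SVP, 36.8 kcal/mol at ωB97X-D/def2-SVP and 35.6 kcal/mol at ωB97M-V/def2-TZVP. And what does each change amount to, step by step? Going from B3LYP-D3(BJ)/def2-SVP to B3LYP-D3(BJ)/def2-TZVP//B3LYP-D3(BJ)/def2-SVP, in electronic energy in the gas phase, lowers the barrier, counted from the reactant at its lowest located minimum, by 2.3 kcal/mol. By contrast, going from B3LYP-D3(BJ)/def2-SVP to PBE0-D3(BJ)/def2-SVP//B3LYP-D3(BJ)/def2-SVP, in electronic energy in the gas phase, raises the barrier, counted from the reactant at its lowest located minimum, by 4.3 kcal/mol. The remaining comparison is this one: going from B3LYP-D3(BJ)/def2-SVP to ωB97X-D/def2-SVP//B3LYP-D3(BJ)/def2-SVP, in electronic energy in the gas phase, raises the barrier, counted from the reactant at its lowest located minimum, by 9.1 kcal/mol.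

Where does the step lead? The step comes with a -21.4 kcal/mol reaction energy in electronic energy between the minima at the two ends of the path at B3LYP-D3(BJ)/def2-SVP in the gas phase. It also carries a -20.0 kcal/mol reaction energy in electronic energy between the minima at the two ends of the path at ωB97M-V/def2-TZVP//B3LYP-D3(BJ)/def2-SVP in the gas phase. It further has a -19.8 kcal/mol reaction energy in electronic energy between the reactant and the product, each at its lowest located minimum at ωB97M-V/def2-TZVP//B3LYP-D3(BJ)/def2-SVP in the gas phase. The blind forecast of -22.0 kcal/mol for the reaction energy in electronic energy between the reactant and the product, each at its lowest located minimum at ωB97M-V/def2-TZVP//B3LYP-D3(BJ)/def2-SVP in the gas phase came out 2.2 kcal/mol too low.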